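Two bonds have to form and one has to break in the step we have on the board, `Cl[Si:1]Cl.C[SiH:5](C)c1ccccc1Cl>>C[Si:5](C)(c1ccccc1Cl)[SiH:1](Cl)Cl`. Si1-Si5 forms, Si1-H5 forms, and Si5-H5 breaks. As drawn, from left to right, this step is an insertion of a silylene into the Si-H bond of a hydrosilane. Partner A is `Cl[Si:1]Cl`, which bears Si1, and partner B is `C[SiH:5](C)c1ccccc1Cl`, which bears H5 and Si5. Let us read the neighbours of the reacting atoms. Si1 carries its two chlorine atoms. Si5 carries two methyl groups, H5 and a benzene ring, and that ring has a chlorine on the carbon next to the one bonded to Si5. So we have three silicon and hydrogen contacts to follow, all among the same three atoms. How long are they at the saddle point, how far has each bond come, and which partner gives electrons to the other?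

We start with the geometry. The optimised saddle point has a single imaginary frequency of 371i cm-1, and there we find Si1-Si5 at 2.42 Å and Si1-H5 at 1.66 Å and Si5-H5 at 1.82 Å at the transition state. For comparison, the bond that breaks starts out with Si5-H5 measuring 1.54 Å at the reactant end of the path. The new bonds end up with Si1-Si5 measuring 2.35 Å at the product end of the path and Si1-H5 measuring 1.49 Å.

Now to the bonds themselves, where the bond orders are of Wiberg's kind, in the IAO basis, at B3LYP-D3(BJ)/def2-SVP. How far has the whole change come? In the calculation, on average the three forming and breaking bonds stand at 61% of their change in bond order at the transition state. And the two bonds that share H5? Here at the transition state, Si1-H5 and Si5-H5 are about equally far along. Where between reactant and product does this point lie? We see that the saddle point is late, and the path has a single stage.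

Before we turn to energies, we fix our terms: what follows is free energy (harmonic, 1 M) at ωB97X-D/def2-TZVP on geometries from B3LYP-D3(BJ)/def2-SVP in the gas phase, with each barrier counted from the separated molecules, wherever nothing else is named. Which way do the electrons go? Looking at the frontier orbitals, the gap from the HOMO of partner B to the LUMO of partner A at B3LYP-D3(BJ)/def2-SVP, 3.8 eV, is smaller than the gap from the HOMO of partner A to the LUMO of partner B at B3LYP-D3(BJ)/def2-SVP, 6.6 eV. What does it cost to bend each partner into shape, and what comes back from their contact? For these terms, the 0.5 kcal/mol of electronic energy to distort partner A, the 30.3 kcal/mol of electronic energy to distort partner B and the electronic interaction energy of -18.6 kcal/mol between them add up to the barrier of 12.2 kcal/mol in electronic energy above the separated molecules at B3LYP-D3(BJ)/def2-SVP in the gas phase.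

How high is the climb, then? The calculation gives a barrier of 23.3 kcal/mol at ωB97X-D/def2-TZVP//B3LYP-D3(BJ)/def2-SVP in the gas phase, in free energy (harmonic, 1 M), above the separated molecules. And where does the step end? Our computed endpoint is a reaction energy of -26.1 kcal/mol at ωB97X-D/def2-TZVP//B3LYP-D3(BJ)/def2-SVP in the gas phase, in free energy (harmonic, 1 M), between the separate, relaxed molecules of the two sides.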